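`CO[C-:2]([CH:5]=[CH2:3])[N+:9]#[C:7]C`

The single change sits on C2: a methoxy group in one member, an isobutyl group in the other. I write the methoxy reaction out: `CO[C-:2]([CH:5]=[CH2:3])[N+:9]#[C:7]C>>CO[C:2]1=[CH:5][CH2:3][C:7](C)=[N:9]1`. Now the isobutyl one: `CC(C)C[C-:2]([CH:5]=[CH2:3])[N+:9]#[C:7]C>>CC(C)C[C:2]1=[CH:5][CH2:3][C:7](C)=[N:9]1`. Apart from that group, the two drawings match atom for atom.

I read the reacting atoms off the drawing. C2 carries the formal negative charge, N9 the formal positive one. C7-C3 forms. C2-C5 rises to a double bond. C5-C3 drops to a single bond. C7-N9 drops from a triple to a double bond. Each product as drawn holds a five-membered ring. The varied group stands directly on a reacting atom, and C2 is bonded to both C5 and N9.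

I have three questions now. How high is the barrier in each member? How far has the new bond come at each transition state? Where does each step end?

I take the barrier now. What follows is electronic energy at ωB97M-V/def2-TZVP on geometries from B3LYP-D3(BJ)/def2-SVP in the gas phase wherever nothing else is named, with each barrier counted from the reactant at its lowest located minimum. With the group on C2 exchanged, from the methoxy member to the isobutyl member the barrier in electronic energy above the reactant at its lowest located minimum at ωB97M-V/def2-TZVP//B3LYP-D3(BJ)/def2-SVP in the gas phase goes up by 2.2 kcal/mol, from 7.8 kcal/mol to 10.0 kcal/mol.

Next, the transition states, each one by itself. The new bond joins C7 and C3, and neither carbon bears the varied group. I follow that bond. By bond order is meant the Wiberg bond order in the IAO basis, at B3LYP-D3(BJ)/def2-SVP. How long is it in the methoxy member? The optimised structure has C7-C3 measuring 2.47 Å at the transition state of the methoxy member. I turn to the isobutyl member. Its optimised structure has C7-C3 measuring 2.44 Å at the transition state of the isobutyl member.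

How far has that bond come in each? The share of its change in bond order that C7-C3 has made at the transition state of the methoxy member, 24%, and that at the transition state of the isobutyl member, 25%, are about the same. I place each saddle point on its path. The transition state is early in both members.

Now the end of each step, from the reactant to the closed ring. The reaction energy in electronic energy between the separate, relaxed molecules of the two sides at ωB97M-V/def2-TZVP//B3LYP-D3(BJ)/def2-SVP in the gas phase for the isobutyl member, -52.3 kcal/mol, is higher than that for the methoxy member, -54.4 kcal/mol.

I take one more look at the barrier, this time at the level of the geometries. The barrier in electronic energy above the reactant at its lowest located minimum at B3LYP-D3(BJ)/def2-SVP in the gas phase for the methoxy member, 10.1 kcal/mol, is lower than that for the isobutyl member, 13.0 kcal/mol.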